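In `C[C:3](=O)[O:4]/[CH:7]=[N:6]/c1cccc(C#N)c1>>C[C:3](=O)[N:6](c1cccc(C#N)c1)[CH:7]=[O:4]`, C3 is the carbonyl carbon of an acetyl group and is bonded to a methyl group, a carbonyl oxygen and O4. O4 links this acetyl group to C7, a carbon that carries one hydrogen and a double bond to N6. N6 bears a phenyl ring with a cyano group meta to the nitrogen. As drawn, from left to right, this step is a Mumm rearrangement. The reactant `C[C:3](=O)[O:4]/[CH:7]=[N:6]/c1cccc(C#N)c1` holds C3, O4, C7 and N6 as an open chain. N6 has two bonded neighbours, C7 and a ring carbon, and lies three bonds from C3 along this chain. The acetyl group passes from O4 to N6 within the one molecule: N6-C3 forms and O4-C3 breaks. C7-O4 rises to a double bond, and C7-N6 drops to a single bond. In the product `C[C:3](=O)[N:6]([CH:7]=[O:4])c1cccc(C#N)c1`, an isomer of the reactant, N6 has three bonded neighbours: the acetyl carbon C3, the ring carbon and C7. C7 is now a formyl carbon, with O4 as its carbonyl oxygen. In this class one molecule passes through the saddle point; level, geometries and harmonic frequencies: B3LYP-D3(BJ)/def2-SVP, gas phase; both barriers count from the reactant at its lowest located minimum. Vibrations keep half a quantum each even at absolute zero: the zero-point energy; its change on the way to the saddle point goes into the barrier. A correction of -0.6 kcal/mol leads from this step's barrier of 18.7 kcal/mol in electronic energy to 18.1 kcal/mol with zero-point energy. The corrections of 155 counted steps of the class have a median of -0.8 kcal/mol; four fifths lie from -1.1 kcal/mol to -0.6 kcal/mol; the step told here lies at the upper end of that range. Take 0.8 kcal/mol off a further step's electronic barrier to estimate its barrier with zero-point energy; of the class's counted steps at least four in five lay within the margin, 0.3 kcal/mol. On this step the rule predicts 17.9 kcal/mol, the calculation finds 18.1 kcal/mol, 0.2 kcal/mol away, inside the margin.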